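`O=[C:7]1[CH:8]=[C:9](c2ccncc2)[C@@H:5]1F>>O=[C:7]=[CH:8]/[C:9](c1ccncc1)=[CH:5]\F`

`CC(C)[C:9]1=[CH:8][C:7](=O)[C@@H:5]1F>>CC(C)/[C:9]([CH:8]=[C:7]=O)=[CH:5]/F`

Read from left to right, both reactions drawn here are of one class: each is an electrocyclic ring opening of a cyclobutenone to a vinylketene.

The 4-pyridyl member and the isopropyl member share one core: a four-carbon ring made of C7, C8, C9 and C5. C7 carries the ketone oxygen, C8 carries one hydrogen and is double-bonded to C9, and C5 carries one hydrogen and the fluorine. In both, C7-C5 breaks and the ring opens. One bond breaks here, and no bond forms between atoms that were apart. C7-C8 rises to a double bond, C9-C5 rises to a double bond, and C8-C9 drops to a single bond. The one thing changed is the group on C9: the 4-pyridyl member has a pyridine ring joined there through the carbon opposite its nitrogen, and the isopropyl member has the central carbon of an isopropyl group. That group sits on an atom where no bond is broken or formed, directly next to C5, one end of the breaking bond. Each product is an open chain of the same four carbons: a ketene at C7 and C8, with the oxygen on C7, and C9 doubly bonded to C5, which keeps its fluorine.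

A gap is called only where it is larger than 1.0 kcal/mol; the barriers are given in electronic energy, all of them at B3LYP-D3(BJ)/def2-SVP; one set of geometries, from the gas phase, serves both media; a barrier means, for both members, the height above the reactant at its lowest located minimum.

In the gas phase one finds a barrier of 33.8 kcal/mol for the 4-pyridyl member and of 35.7 kcal/mol for the isopropyl member; the 4-pyridyl member's is the lower by 1.9 kcal/mol.

The barriers in a conductor-like polarizable continuum model of acetonitrile are 35.2 kcal/mol for the 4-pyridyl member and 37.0 kcal/mol for the isopropyl member; the gap is 1.8 kcal/mol, and the lower barrier is the 4-pyridyl member's.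

Set against the gas phase, the conductor-like model of acetonitrile moves the 4-pyridyl member's barrier by +1.4 kcal/mol and the isopropyl member's by +1.3 kcal/mol; the isopropyl member's barrier less the 4-pyridyl member's makes a gap of +1.9 kcal/mol before the change and of +1.8 kcal/mol after, a move of 0.1 kcal/mol.

For the 350 pairs counted in this class, which 307 reactions make up, a gap moves by 0.4 kcal/mol in the median where a barrier moves by 1.4 kcal/mol (sizes alone), and by 0.7 kcal/mol or less in eight pairs of ten; of the 237 pairs whose gap is called in the gas phase, the order in the conductor-like model of acetonitrile is the same in 213, the reverse in none and too close to call in 24; this pair is among those counted.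

If a further pair of this class is in question, the estimate of the gap in the conductor-like model of acetonitrile is the gap in the gas phase, to within 0.7 kcal/mol in eight cases of ten; against a gap's 0.4 kcal/mol, a barrier's own median move is 1.4 kcal/mol: twice as much or more; how true the continuum model is lies outside these numbers.

This pair's own move of the gap, 0.1 kcal/mol, lies within the 0.7 kcal/mol that covers eight cases of ten; the pair's order holds: the 4-pyridyl member has the lower barrier in the gas phase and in the conductor-like model of acetonitrile.

How often such an estimate holds was counted on some computed cases of the class; for further cases it may hold less often.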